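How high is the barrier when this aryl iodide meets a copper amide complex? The drawing sets out the step: `c1cc2ccc(-c3cnc[c:3]([I:1])c3)cc2[nH]1.[Cu:4]<-1(<-[NH:5](CC[NH]1C)C)[N:6]1CCCC1=[O:2]>>[Cu:4]<-1([N:6]2CCCC2=[O:2])([I:1])([c:3]2cc(-c3cc4[nH]ccc4cc3)cnc2)<-[NH:5](CC[NH]1C)C`. The origin of energies and structures is OrbMol v2 (a neural network potential). On the left, Cu4 is the metal centre of the complex. The ligands on Cu4 at the start include dimethylethylenediamine and a deprotonated pyrrolidinone. The diamine holds the metal through its nitrogen atoms, each of which bears a methyl group, and H5 sits on one of these nitrogens. N6 is the ring nitrogen of the pyrrolidinone and is bonded to Cu4, while O2 is the carbonyl oxygen of that ring. The other partner is a pyridine ring with I1 on C3 and an indolyl group on a further ring carbon. On the right, Cu4 holds C3, I1, N6 and the diamine, and the pyridine ring keeps its indolyl group. What happens here is the cleavage of an aryl-halogen bond at a neutral copper complex, an oxidative addition. By the drawing, Cu4-C3 and Cu4-I1 form, and C3-I1 breaks.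

The drawing leaves several matters open. How do the partners stand at the start? At the start the two drawn molecules form a single complex. Is the aryl iodide already held on the metal there? At the start the aryl halide lies beside the complex and is not bound to Cu4, so the barrier holds its whole approach. Which spin state applies along the path? All three points were calculated as singlets. Does the drawing cover the whole cycle? This is one step of the cycle, from a complex taken as already formed.

What happens to the bond under cleavage? C3-I1 is 2.08 Å in the first minimum, 2.41 Å in the transition structure and 3.17 Å in the second minimum. Are the new contacts in place at the saddle point? Cu4-C3 moves from 2.04 Å in the transition state to 1.91 Å in the second minimum. Cu4-I1 is 2.53 Å both at the saddle point and in the second minimum. How does the angle at the metal open? The angle C3-Cu4-I1 is 62° at the transition state and 90° in the second minimum. Does the pyrrolidinone stay on the metal? Cu4-N6 is 1.99 Å at the saddle and 1.91 Å in the second minimum. How does it sit relative to the aryl carbon? At the saddle point the angle N6-Cu4-C3 is 97°, in the second minimum 83°. Do H5 and O2 stay in contact along the path? The contact H5···O2 moves from 2.0 Å through 1.8 Å in the transition structure to 1.9 Å.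

OrbMol v2 imitates ωB97M-V/def2-TZVPD, and a small network taught at this level on similar steps corrected the electronic energies. What, then, does the step cost? Barriers count from the starting form, as gas-phase electronic energy, if nothing else is said. The path crosses a saddle point 12.8 kcal/mol above the start in electronic energy, and the same crossing carries a free energy barrier of 12.8 kcal/mol at 298 K and one atmosphere (low modes after Grimme). The start is one located arrangement of the partners, in one conformer, which need not be the lowest. The second minimum sits 6.9 kcal/mol above the first in electronic energy. The second minimum faces a return barrier of 5.9 kcal/mol in electronic energy. The correction enters the electronic energy only, and the thermal terms are the potential's own. The free energy of the step at 298 K comes to 7.0 kcal/mol. At the end of this step one nitrogen of the chelating ligand is held only loosely by copper.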